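The methoxy member: `CO[C-:7]([CH:6]=[CH2:5])[N+:3]#[C:4]C>>CO[C:7]1=[CH:6][CH2:5][C:4](C)=[N:3]1`. The isopropyl member: `CC(C)[C-:7]([CH:6]=[CH2:5])[N+:3]#[C:4]C>>CC(C)[C:7]1=[CH:6][CH2:5][C:4](C)=[N:3]1`.

Each of the two reactions drawn here, read from left to right, is a 1,5-electrocyclisation of a C-vinyl nitrile ylide.

Same in both members: an open chain of five atoms, C5, C6, C7, N3, C4, with a terminal methylene at C5, a formal negative charge on C7, a formal positive charge on N3 and a methyl group on C4. Each member closes this chain by forming C4-C5, and no bond is drawn as breaking. C6-C5 drops to a single bond and C7-C6 rises to a double bond. The carbon-nitrogen triple bond of the reactant is drawn as a double bond in the product, and both formal charges are gone. The one change is the group on C7: methoxy, bound through oxygen, or isopropyl, bound through carbon. C7 takes no part in the new bond and stands two bonds away from both C4 and C5. Each product is a five-membered ring of C7, C6, C5, C4 and N3, with the varied group still on C7.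

The two barriers have the same kind of zero: the reactant at its lowest located minimum; every barrier below is an electronic energy in the gas phase; each structure is the one optimised at B3LYP-D3(BJ)/def2-SVP, whatever the level of its energy; which barrier is the lower is said only for gaps over 1.0 kcal/mol.

The methoxy member's barrier stands at 11.2 kcal/mol and the isopropyl member's at 13.1 kcal/mol at B3LYP/def2-SVP, a gap of 1.9 kcal/mol with the methoxy member as the lower.

The methoxy member comes to a barrier of 10.1 kcal/mol at B3LYP-D3(BJ)/def2-SVP, the isopropyl member to one of 12.7 kcal/mol; between the two lies a gap of 2.6 kcal/mol, the methoxy member being the lower.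

With the change of level the methoxy member's barrier moves by -1.1 kcal/mol and the isopropyl member's by -0.4 kcal/mol; the gap between the two, counted as the isopropyl member's barrier less the methoxy member's, changes from +1.9 kcal/mol to +2.6 kcal/mol, by 0.7 kcal/mol.

For the 112 pairs counted in this class, which 98 reactions make up, a gap moves by 0.4 kcal/mol in the median where a barrier moves by 1.1 kcal/mol (sizes alone), and by 0.8 kcal/mol or less in eight pairs of ten; counted over the 61 pairs whose gap is called at B3LYP/def2-SVP: the same order at B3LYP-D3(BJ)/def2-SVP in 47, the other order in none, too close to call in 14; the count takes in this pair too.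

Where a further pair of the class comes in, what the gap is at B3LYP/def2-SVP serves as the estimate at B3LYP-D3(BJ)/def2-SVP, and eight of ten stay within 0.8 kcal/mol of that; against a gap's 0.4 kcal/mol, a barrier's own median move is 1.1 kcal/mol: twice as much or more; these numbers leave aside how near either level comes to the truth.

Worked on this pair: a move of 0.7 kcal/mol, within the allowance of 0.8 kcal/mol; the order of the two holds, with the methoxy member the lower at B3LYP/def2-SVP as at B3LYP-D3(BJ)/def2-SVP.

How often such an estimate holds was counted on some computed cases of the class; for further cases it may hold less often.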